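A: Bonds to make and break, read from the drawing: in `O=[C:2]([CH:3]=[N+:7]=[N-:1])[CH2:6]Cc1cc(F)cc(F)c1>>[N:1]#[N:7].O=[C:2]=[CH:3][CH2:6]Cc1cc(F)cc(F)c1`, C6-C3 forms, while C6-C2 and C3-N7 break.

B: And the rest of the skeleton?

A: C2-C3 rises to a double bond, and N7 and N1 leave as `N#N`. The methylene carbon C6 changes its neighbour from C2 to C3, and the difluorophenyl ring carries no changing bond.

B: What kind of step is that?

A: As drawn, from left to right, this step is a Wolff rearrangement.

B: Where was its geometry found?

A: The saddle point and the minima on both sides were optimised at B3LYP-D3(BJ)/def2-SVP. Every other level here is a single point on those geometries.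

B: Two questions stay open, then. How high is the barrier at that level, and how far does the number differ from level to level?

A: Barriers are counted from the reactant at its lowest located minimum; unless something else is named they are given in electronic energy, in the gas phase, at B3LYP-D3(BJ)/def2-SVP. For this step the calculation gives a barrier in electronic energy above the reactant at its lowest located minimum at B3LYP-D3(BJ)/def2-SVP in the gas phase that comes to 43.6 kcal/mol, along with a -20.7 kcal/mol reaction energy in electronic energy between the separate, relaxed molecules of the two sides at B3LYP-D3(BJ)/def2-SVP in the gas phase.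

B: What comes out at B3LYP/def2-SVP?

A: On those geometries the step has a barrier in electronic energy above the reactant at its lowest located minimum at B3LYP/def2-SVP//B3LYP-D3(BJ)/def2-SVP in the gas phase that comes to 44.3 kcal/mol, along with a -23.0 kcal/mol reaction energy in electronic energy between the separate, relaxed molecules of the two sides at B3LYP/def2-SVP//B3LYP-D3(BJ)/def2-SVP in the gas phase. In electronic energy in the gas phase, the change from B3LYP-D3(BJ)/def2-SVP to B3LYP/def2-SVP//B3LYP-D3(BJ)/def2-SVP moves the barrier, counted from the reactant at its lowest located minimum, by 0.7 kcal/mol, which counts as about the same.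

B: Now another basis set: what about B3LYP/6-31G(d)?

A: There the step has a barrier in electronic energy above the reactant at its lowest located minimum at B3LYP/6-31G(d)//B3LYP-D3(BJ)/def2-SVP in the gas phase that comes to 41.1 kcal/mol, and the two sides are separated by a -24.3 kcal/mol reaction energy in electronic energy between the separate, relaxed molecules of the two sides at B3LYP/6-31G(d)//B3LYP-D3(BJ)/def2-SVP in the gas phase. In electronic energy in the gas phase, the change from B3LYP-D3(BJ)/def2-SVP to B3LYP/6-31G(d)//B3LYP-D3(BJ)/def2-SVP lowers the barrier, counted from the reactant at its lowest located minimum, by 2.5 kcal/mol.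

B: Next functional, please: what does ωB97X-D/def2-TZVP give?

A: On the same geometries the step comes out with a barrier in electronic energy above the reactant at its lowest located minimum at ωB97X-D/def2-TZVP//B3LYP-D3(BJ)/def2-SVP in the gas phase that comes to 38.2 kcal/mol, along with a -29.0 kcal/mol reaction energy in electronic energy between the separate, relaxed molecules of the two sides at ωB97X-D/def2-TZVP//B3LYP-D3(BJ)/def2-SVP in the gas phase. In electronic energy in the gas phase, the change from B3LYP-D3(BJ)/def2-SVP to ωB97X-D/def2-TZVP//B3LYP-D3(BJ)/def2-SVP lowers the barrier, counted from the reactant at its lowest located minimum, by 5.4 kcal/mol.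

B: And ωB97X-D/6-311+G(d,p), with its own basis set?

A: The step then has a barrier in electronic energy above the reactant at its lowest located minimum at ωB97X-D/6-311+G(d,p)//B3LYP-D3(BJ)/def2-SVP in the gas phase that comes to 37.5 kcal/mol, and the two sides are separated by a -28.6 kcal/mol reaction energy in electronic energy between the separate, relaxed molecules of the two sides at ωB97X-D/6-311+G(d,p)//B3LYP-D3(BJ)/def2-SVP in the gas phase. In electronic energy in the gas phase, the change from B3LYP-D3(BJ)/def2-SVP to ωB97X-D/6-311+G(d,p)//B3LYP-D3(BJ)/def2-SVP lowers the barrier, counted from the reactant at its lowest located minimum, by 6.1 kcal/mol.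

B: The last one: what does ωB97M-V/def2-TZVP give?

A: The calculation there arrives at a barrier in electronic energy above the reactant at its lowest located minimum at ωB97M-V/def2-TZVP//B3LYP-D3(BJ)/def2-SVP in the gas phase that comes to 33.2 kcal/mol, along with a -31.8 kcal/mol reaction energy in electronic energy between the separate, relaxed molecules of the two sides at ωB97M-V/def2-TZVP//B3LYP-D3(BJ)/def2-SVP in the gas phase. In electronic energy in the gas phase, the change from B3LYP-D3(BJ)/def2-SVP to ωB97M-V/def2-TZVP//B3LYP-D3(BJ)/def2-SVP lowers the barrier, counted from the reactant at its lowest located minimum, by 10.4 kcal/mol.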